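`C1CC([C:2]#[C:6][CH2:8][O:7][CH:9]=[CH2:4])C1`

The ring of atoms in which the bonds change has six members at the saddle point, C2, C6, C8, O7, C9 and C4 taken round the ring, and they belong to this reaction: `C1CC([C:2]#[C:6][CH2:8][O:7][CH:9]=[CH2:4])C1>>C1CC([C:2]([CH2:4][CH:9]=[O:7])=[C:6]=[CH2:8])C1`. The step drawn here, read from left to right, is a propargyl Claisen-type [3,3]-sigmatropic rearrangement to an allene.

The reactant, `[CH2:4]=[CH:9][O:7][CH2:8][C:6]#[C:2]C1CCC1`, is an ether. O7 carries a vinyl group on one side, made of C9 and the terminal methylene C4, and the methylene C8 on the other. C8 is bonded to C6, and C6 is joined to C2 by a triple bond. C2, the other end of the alkyne, bears a cyclobutyl group, a saturated four-membered ring of carbon atoms. In this reactant the six reacting atoms form an open chain that runs C2, C6, C8, O7, C9, C4.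

The product, `[CH2:8]=[C:6]=[C:2]([CH2:4][CH:9]=[O:7])C1CCC1`, holds the same six atoms in a different open chain, running C8, C6, C2, C4, C9, O7. One bond forms and one breaks. C4-C2 forms: the terminal methylene of the vinyl group attaches to the alkyne carbon that bears the cyclobutyl group. O7-C8 breaks, and the oxygen parts from the propargylic methylene. Four further bonds change their order. C9-O7 rises to a double bond, and C9 with its hydrogen and O7 make up an aldehyde group. C4-C9 drops to a single bond. C8-C6 rises to a double bond. C6-C2, a triple bond in the reactant, is a double bond in the product, and C2, C6 and C8 make up the allene.

The substitution at the reacting atoms can be read directly from the drawing. C4 and C8 each carry two hydrogen atoms, C9 carries one, and C6 and O7 carry none. C2 alone bears a carbon group outside the six reacting atoms, the cyclobutyl group, which stays on C2 in the product. There C2 is bonded to the cyclobutyl group, to C6 and to C4, and C4 links it to the aldehyde carbon C9. C8 ends the allene as a terminal methylene.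

How far have C4-C2 and O7-C8 come at the saddle point?

Energies are electronic, at B3LYP-D3(BJ)/def2-SVP in the gas phase, counted from the minimum at the reactant end of the path; how far a bond has come means the share made of its change in Wiberg bond order between the path's two ends. This step's barrier is 26.4 kcal/mol and its reaction energy -21.7 kcal/mol. At the saddle point C4-C2 measures 2.22 Å (bond order 0.32) and O7-C8 measures 1.83 Å (bond order 0.50). At the saddle point the two forming and breaking bonds have come 40% of their way on the mean; its class, 120 steps computed alike, has a median of 38%, with eight of ten from 32% to 41%: this step lies at the upper edge of that span, within a point of its end. These steps split at their median reaction energy, -24.9 kcal/mol: the more downhill half has its saddle points at a median of 37%, the other half at 40%: in this class the bonds have come less far at the saddle points of the more downhill steps; this step is of the less downhill half. From class to class: of the 87 classes computed alike, the third whose median reaction energies are the most downhill (-107.9 kcal/mol to -31.5 kcal/mol) has its classes' saddle points at a median of 27%, the middle third 39%, the third at the uphill end (-9.5 kcal/mol to +39.7 kcal/mol) 51%; this step's class, at -24.9 kcal/mol, is of the middle third; for related steps textbooks know this direction, the more downhill the earlier the saddle point, as the Hammond postulate. Within 6 points of the median of this step's class: there lie eight of ten or more of its steps, and so much a next step of the class has to allow for; less far the more downhill that next step is.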